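Two bonds have to break in `C[C@@:8]12C[C@@H](C(=O)C(F)(F)F)[C@@H:1]([N:4]=[N:6]1)[N:2]=[N:7]2>>C[C:8]1=[N:6][N:4]=[CH:1][C@H](C(=O)C(F)(F)F)C1.[N:2]#[N:7]`: C8-N7 and N2-C1. No new link between two atoms has to be made, yet the bonds left in the ring change as well: C8-N6 rises to a double bond, C1-N4 rises to a double bond, and N4-N6 drops to a single bond. Atoms N2 and N7 leave as dinitrogen, and N2-N7 rises to a triple bond.

In the reactant, C1 and C8 are the bridgeheads. One bridge runs through N4 and N6, one through N2 and N7, and one through two carbons: a methylene and the carbon that bears the trifluoromethyl ketone. C8 carries the methyl group. The organic product keeps a ring of six atoms.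

As drawn, from left to right, this step is a retro-Diels-Alder loss of dinitrogen from the bicyclic adduct of an azine and an alkene.

How high is the barrier on the way to these products, and what happens to that number when the starting point, the method or the surroundings are changed?

What follows is electronic energy at ωB97M-V/def2-TZVP on geometries from B3LYP-D3(BJ)/def2-SVP in the gas phase wherever nothing else is named, with each barrier counted from the reactant at its lowest located minimum. For this loss of dinitrogen, the calculation arrives at a barrier in electronic energy above the reactant at its lowest located minimum at ωB97M-V/def2-TZVP//B3LYP-D3(BJ)/def2-SVP in the gas phase that comes to 12.7 kcal/mol.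

From where else can the count begin? A single molecule stands at the start of this step. The minimum at the reactant end of the path serves as a starting point of its own, and from it the climb comes out as a barrier in electronic energy above the minimum at the reactant end of the path at ωB97M-V/def2-TZVP//B3LYP-D3(BJ)/def2-SVP in the gas phase that comes to 12.8 kcal/mol.

What does the method contribute? Keep the geometries and change the functional and basis set. The barrier in electronic energy above the reactant at its lowest located minimum in the gas phase, always with the saddle point and the minima on both sides as optimised at B3LYP-D3(BJ)/def2-SVP, comes to 9.7 kcal/mol at B3LYP-D3(BJ)/def2-SVP, 12.6 kcal/mol at M06-2X/6-31G(d), 12.1 kcal/mol at PBE0-D3(BJ)/def2-TZVP and 12.7 kcal/mol at ωB97M-V/def2-TZVP.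

What shift does each of the other methods bring against the one that supplied the geometries? In electronic energy in the gas phase, the change from B3LYP-D3(BJ)/def2-SVP to M06-2X/6-31G(d)//B3LYP-D3(BJ)/def2-SVP raises the barrier, counted from the reactant at its lowest located minimum, by 2.9 kcal/mol. In electronic energy in the gas phase, the change from B3LYP-D3(BJ)/def2-SVP to PBE0-D3(BJ)/def2-TZVP//B3LYP-D3(BJ)/def2-SVP raises the barrier, counted from the reactant at its lowest located minimum, by 2.4 kcal/mol.

What remains is the surrounding medium, taken as a continuum around the same saddle point and its reactant. Going from the gas phase to a conductor-like polarizable continuum model of acetonitrile at B3LYP-D3(BJ)/def2-SVP, in electronic energy, moves the barrier, counted from the reactant at its lowest located minimum, by 0.0 kcal/mol, which counts as about the same, and going from the gas phase to the SMD (solvation model based on density) continuum model of acetonitrile at B3LYP-D3(BJ)/def2-SVP, in electronic energy, moves the barrier, counted from the reactant at its lowest located minimum, by 0.4 kcal/mol, which counts as about the same. Going from the gas phase to a conductor-like polarizable continuum model of toluene at B3LYP-D3(BJ)/def2-SVP, in electronic energy, moves the barrier, counted from the reactant at its lowest located minimum, by 0.0 kcal/mol, which counts as about the same, and going from the gas phase to the SMD (solvation model based on density) continuum model of toluene at B3LYP-D3(BJ)/def2-SVP, in electronic energy, moves the barrier, counted from the reactant at its lowest located minimum, by 0.3 kcal/mol, which counts as about the same.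

Where does the step lead, once dinitrogen has gone?

The step ends with a reaction energy in electronic energy between the minima at the two ends of the path at B3LYP-D3(BJ)/def2-SVP in the gas phase that comes to -36.7 kcal/mol.

The path closes on a reaction energy in electronic energy between the minima at the two ends of the path at ωB97M-V/def2-TZVP//B3LYP-D3(BJ)/def2-SVP in the gas phase that comes to -38.6 kcal/mol.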